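Notes to self, one step. Bonds to make in `C=C/[CH:8]=[N+:9](/C)[CH2-:3].COC[CH:5]=[CH2:2]>>C=C[C@@H:8]1[N:9](C)[CH2:3][CH2:2][C@H:5]1COC`: C8-C5 and C3-C2. Bonds to break outright: none as drawn. C8-N9 drops to a single bond, and C5-C2 drops to a single bond. As drawn, from left to right, this step is a 1,3-dipolar cycloaddition of an azomethine ylide to an alkene.

Who is who, read off the drawing. In `C=C/[CH:8]=[N+:9](\[CH2-:3])C`, N9 is bonded to C8 and C3 and also carries a methyl group; it has the formal plus charge, and C3, a methylene end, has the formal minus charge. C8 has one hydrogen and the vinyl group. In `[CH2:2]=[CH:5]COC`, C2 is the terminal methylene end of the double bond and C5 is its inner carbon, which carries the methoxymethyl group. The new bonds join the two ends of the three-atom chain C8, N9, C3 to the two carbons of the double bond: C8 to C5, C3 to C2. In `C=C[C@H:8]1[C@H:5](COC)[CH2:2][CH2:3][N:9]1C` the five ring atoms are C8, N9, C3, C2 and C5, with the vinyl group on C8, the methoxymethyl group on C5 and the methyl group on N9. C8 and C5 are both stereocentres as drawn. The calculated transition state is endo, reference group methoxymethyl, and its reacting atoms form a ring of five atoms.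

What is open is the position of the transition state, its height, and the state of C8-C5 and C3-C2 along the way. For the numbers, what follows is electronic energy at B3LYP-D3(BJ)/def2-SVP in the gas phase, with each barrier counted from the complex of the two partners, wherever nothing else is named. By bond order is meant the Wiberg bond order in the IAO basis. The path runs in one stage.

Where on the way does the transition state lie? The transition state comes at 33% of the stretch of the path in which the bonds change. And how far have the bond changes come at that point? Judged by how far the bond changes have come at the transition state, 28% on average (under 40% early, over 60% late), the transition state is early; the per cent of the stretch says where it lies on the way, which is another measure. How high does the saddle point stand? The calculation gives a barrier of 5.4 kcal/mol at B3LYP-D3(BJ)/def2-SVP in the gas phase, in electronic energy, above the complex of the two partners. The same saddle point carries a barrier of 6.4 kcal/mol at ωB97M-V/def2-TZVP//B3LYP-D3(BJ)/def2-SVP in the gas phase, in electronic energy, above the complex of the two partners.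

Now to C8-C5 and C3-C2 on the path: once 50% of the stretch of the path in which the bonds change lies behind, the electronic energy at B3LYP-D3(BJ)/def2-SVP in the gas phase has come to 1.5 kcal/mol above the complex of the two partners; C8-C5 measures 2.39 Å (bond order 0.42), C3-C2 measures 1.98 Å (0.64). Then C8-C5 and C3-C2 again: once 98% of that stretch lies behind, the energy has come to -37.1 kcal/mol; C8-C5 measures 1.71 Å (bond order 0.89), C3-C2 measures 1.57 Å (0.97).

The point at 98% of that stretch is not the path's end: its energy stands 16.2 kcal/mol above the minimum at the product end of the path. The step has a -53.3 kcal/mol reaction energy at B3LYP-D3(BJ)/def2-SVP in the gas phase, in electronic energy, between the minima at the two ends of the path. For steps of this kind the more reliable ωB97M-V/def2-TZVP puts the reaction energy about 9 kcal/mol lower than B3LYP-D3(BJ)/def2-SVP does, which would make it about -62 kcal/mol for this step.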